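`C=C/[CH:6]=[CH:7]\[CH:4]=[CH:9]/[CH2:2]c1cccc(C#N)c1`

What does exchanging the cyclobutyl group on C2 for a 3-cyanophenyl group do to the barrier of the hydrogen shift `C=C/[CH:6]=[CH:7]\[CH:4]=[CH:9]/[CH2:2]c1cccc(C#N)c1>>C=C[CH2:6]/[CH:7]=[CH:4]\[CH:9]=[CH:2]\c1cccc(C#N)c1`? The varied group stands directly on a reacting atom. C2 is the saturated carbon that holds H2, in `C=C/[CH:6]=[CH:7]\[CH:4]=[CH:9]/[CH2:2]c1cccc(C#N)c1` and in `C=C/[CH:6]=[CH:7]\[CH:4]=[CH:9]/[CH2:2]C1CCC1` alike. In the first, C2 carries a benzene ring whose cyano group stands meta to the point of attachment. In the second, C2 carries a saturated four-membered ring. The chain C9, C4, C7 and C6 is the same in both reactants, and C6 is the atom that receives H2. H2-C2 breaks and H2-C6 forms in the same step. C2-C9 and C4-C7 rise to double bonds, and C9-C4 and C7-C6 drop to single bonds. The product `C=CC/C=C\C=C\c1cccc(C#N)c1` therefore has its new diene joined directly to the ring, and `C=CC/C=C\C=C\C1CCC1` has it joined to the cyclobutyl group.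

From the structures the forecaster reasoned that an aryl ring on C2 would overlap with the delocalized array of the transition state and lower its energy. It expected the cyclobutyl ring to offer no such extended overlap. The forecaster judged that the meta cyano group would not change this picture much. It expected the aryl member to have the lower barrier and guessed a size for the gap.

What follows is electronic energy at ωB97M-V/def2-TZVP on geometries from B3LYP-D3(BJ)/def2-SVP in the gas phase, with each barrier counted from the reactant at its lowest located minimum, wherever nothing else is named. The direction of the effect: the blind forecast that the 3-cyanophenyl member would have the lower barrier holds: the barrier in electronic energy above the reactant at its lowest located minimum at ωB97M-V/def2-TZVP//B3LYP-D3(BJ)/def2-SVP in the gas phase for the 3-cyanophenyl member, 39.1 kcal/mol, is lower than that for the cyclobutyl member, 41.9 kcal/mol. For its size, the barrier in electronic energy above the reactant at its lowest located minimum at ωB97M-V/def2-TZVP//B3LYP-D3(BJ)/def2-SVP in the gas phase of the 3-cyanophenyl member lies 2.8 kcal/mol below that of the cyclobutyl member. The blind forecast of 2.5 kcal/mol for the gap by which the 3-cyanophenyl member would lie below the other, both barriers taken in electronic energy above the reactant at its lowest located minimum at ωB97M-V/def2-TZVP//B3LYP-D3(BJ)/def2-SVP in the gas phase, came out 0.3 kcal/mol too small, which counts as a hit.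

The transition states come now, and the transfer of H2 is the place to look. H2-C2 stands on the carbon that carries the group, and H2-C6 stands at the other end of the chain. H2-C2 at the transition state of the 3-cyanophenyl member, 1.42 Å, is shorter than H2-C6, 1.48 Å. In the other member, H2-C2 at the transition state of the cyclobutyl member, 1.43 Å, is shorter than H2-C6, 1.49 Å. Bond orders are Wiberg bond orders in the IAO basis, at B3LYP-D3(BJ)/def2-SVP. Setting the two saddle points side by side, the two members are about the same in the H2-C6 distance, the H2-C2 distance, the share of its change in bond order that H2-C6 has made and the share of its change in bond order that H2-C2 has made, all at the transition state. As for the position along the path, the transition state is central in both members.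

The step ends at the product with its conjugated diene. At that end of the path, the reaction energy in electronic energy between the reactant and the product, each at its lowest located minimum at ωB97M-V/def2-TZVP//B3LYP-D3(BJ)/def2-SVP in the gas phase for the 3-cyanophenyl member, 0.9 kcal/mol, is lower than that for the cyclobutyl member, 2.6 kcal/mol.

The method used for the geometries has its own pair of barriers: the barrier in electronic energy above the reactant at its lowest located minimum at B3LYP-D3(BJ)/def2-SVP in the gas phase for the 3-cyanophenyl member, 36.0 kcal/mol, is lower than that for the cyclobutyl member, 39.7 kcal/mol.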